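What happens to this furan compound when it rearranges, and how high is its barrier?

Begin with the drawing: `c1coc([C@@H:3]([CH2:5][CH:6]=[CH2:9])[CH:7]=[CH2:2])c1>>c1coc(/[CH:3]=[CH:7]/[CH2:2][CH2:9][CH:6]=[CH2:5])c1`. In the reactant C3 carries four different groups: a hydrogen, the furan ring through its carbon beside the oxygen, a vinyl group made of C7 and C2, and an allyl group made of C5, C6 and C9. Those four groups make C3 a stereocentre. Now walk along the carbon chain. C2 is doubly bonded to C7, C7 is singly bonded to C3, C3 to C5 and C5 to C6, and C6 is doubly bonded to C9. That gives two carbon-carbon double bonds with three single bonds between them, and both ends of the chain, C2 and C9, are terminal methylene carbons. The furan ring, five atoms with one oxygen, hangs on C3 and keeps all its bonds as drawn.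

Set the product beside it. C3 still bears the furan ring, but it has lost its stereocentre: it is now doubly bonded to C7, and that double bond is drawn trans. C7 is singly bonded to the methylene carbon C2, C2 to the methylene carbon C9 and C9 to C6, and C6 is doubly bonded to the terminal carbon C5. Reading the two drawings against each other, the two chain ends have joined: C9-C2 forms and C5-C3 breaks in the same step. The double bonds have moved along the chain to make room for this. At the saddle point the six chain carbons form a ring of six atoms, and the calculation finds a chair.

Each number in a solvent rests on single points at the gas-phase geometries, in electronic energy at B3LYP-D3(BJ)/def2-SVP, and is set against the gas phase; the barrier is counted from the minimum at the reactant end of the path; up to 0.5 kcal/mol counts as about the same. The calculation gives this step a barrier of 27.7 kcal/mol in the gas phase. With the conductor-like model, acetonitrile raises the barrier by 0.1 kcal/mol; toluene raises it by 0.1 kcal/mol: both count as about the same as in the gas phase. With SMD, acetonitrile lowers the barrier by 0.3 kcal/mol; toluene lowers it by 0.4 kcal/mol: both count as about the same as in the gas phase. The conductor-like model and SMD lie within 0.5 kcal/mol of each other in the barrier, for each solvent. Charges are IAO charges. The labelled atoms are the six chain carbons C2, C7, C3, C5, C6 and C9 as drawn: at them C9-C2 forms, C5-C3 breaks, C6-C5 and C3-C7 rise to double bonds, and C9-C6 and C7-C2 drop to single bonds. The labelled atoms bear about as much charge, whatever its sign, at the transition state as at the reactant end of the path. Of every 100 steps computed alike whose labelled atoms bear about as much charge, signs aside, at the transition state, acetonitrile in the conductor-like model lowers the barrier in 51, leaves it about the same in 33 and raises it in 16: this step is one of the 33 with about the same barrier; in SMD acetonitrile leaves this step's barrier about the same. B3LYP-D3(BJ)/def2-SVP puts this step's gas-phase barrier too low: on the same geometries ωB97M-V/def2-TZVP gives 35.8 kcal/mol.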